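Let us put on the board what the forecaster could see, and what not. It had the two drawn structures, the list of changing bonds, the level and the medium; it had none of the calculation's numbers. The reactant is `C[C:6](C)([OH:5])[C:3](=O)[O:1]O` and the product is `C[C:6](C)([O:1]O)[C:3](=O)[OH:5]`. C6 carries two methyl groups and the hydroxyl oxygen O5. Its neighbour C3 carries a carbonyl oxygen and O1, and O1 is bonded to a further oxygen. Between the two drawings the oxygens swap carbons. C6-O1 forms and C3-O5 forms. C6-O5 breaks and C3-O1 breaks. The four reacting atoms C6, O5, C3 and O1 make a ring of four atoms at the transition state.

Now the reasoning. The forecaster pictured a double shift between the two neighbouring carbons, with each oxygen expected to bridge both carbons at once. It reasoned that such an exchange of two single bonds in a four-membered arrangement would be electronically disfavoured and cramped, so the barrier should be high with nothing at hand to relay protons. The forecaster thought that the carbonyl on C3 would let O5 add there in a familiar fashion, and that the two methyl groups on C6 would steady positive charge as O5 departs. It judged O1 to be the better leaving group and the hydroxyl the poorer one, so C3-O1 should be stretched somewhat beyond C6-O5. The forecaster argued that a nearly symmetric exchange would put the transition state in the middle, with both breaking bonds expected to be strongly stretched.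

We turn to the geometry at the saddle point, where the calculation gives C6-O1 at 2.33 Å and C3-O5 at 1.49 Å and C6-O5 at 2.18 Å and C3-O1 at 1.47 Å at the transition state. For the two breaking bonds set side by side, C3-O1 at the transition state, 1.47 Å, is shorter than C6-O5, 2.18 Å. Before we speak of bond orders, a word on what they mean: the bond orders are of Wiberg's kind, in the IAO basis and the charges are IAO charges, at B3LYP-D3(BJ)/def2-SVP on the data set's geometries. For the two bonds to C6, the calculation gives a C6-O5 bond order of 0.24 at the transition state and a C6-O1 bond order of 0.11. For the two bonds to C3, it gives a C3-O5 bond order of 0.76 and a C3-O1 bond order of 0.81. On the share of change averaged over the ring: the four forming and breaking bonds have made 45% of their change in bond order on average.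

Next we ask how high the saddle point stands, and here a convention is needed: the level is B3LYP-D3/TZVP in the gas phase and the energies are given in electronic energy, unless something else is named; a barrier is counted from the reactant as the data set optimised it on its own. Bond orders and charges are ours, at B3LYP-D3(BJ)/def2-SVP on the geometries of the RGD1 data set; the energies are that set's own, at B3LYP-D3/TZVP; the set assigned the saddle point to this reaction with a trained classifier, and it reports no path followed from it at a DFT level. For the forward direction the calculation gives a barrier of 61.7 kcal/mol in electronic energy at B3LYP-D3/TZVP in the gas phase (above the reactant as the data set optimised it on its own). Between the two sides it gives a reaction energy of -8.2 kcal/mol in electronic energy at B3LYP-D3/TZVP in the gas phase (between the molecules of the two sides, each as the data set optimised it on its own). For the way back it gives a 69.9 kcal/mol reverse barrier in electronic energy at B3LYP-D3/TZVP in the gas phase (above the product as the data set optimised it on its own).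

Now item by item. On the barrier: the blind forecast of 55.0 kcal/mol for the barrier in electronic energy at B3LYP-D3/TZVP in the gas phase (above the reactant as the data set optimised it on its own) was 6.7 kcal/mol too low. On the place of the transition state: the blind forecast that the transition state would be central holds: the saddle point is central. On the bond from C6 to the hydroxyl oxygen: the blind forecast of 1.95 Å for C6-O5 at the transition state was 0.23 Å too short. On the bond from C3 to the peroxy oxygen: the forecast of 2.00 Å for C3-O1 was 0.53 Å too long.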